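Bonds to track in `CO[C@@:2]1(C)[CH2:4][C:3](=O)[CH2:1]1>>CO[C:2](C)=[CH2:1].O=[C:3]=[CH2:4]`: C4-C2 and C1-C3 break. C4-C3 rises to a double bond, and C2-C1 rises to a double bond as well. C3 carries the carbonyl oxygen, C2 carries the methoxy and the methyl group, and C1 and C4 are the two methylene carbons. The ring of `COC1(C)CC(=O)C1` has four members as drawn, and the step takes it apart into `C=C(C)OC` and `C=C=O`. As drawn, from left to right, this step is a [2+2] cycloreversion of a cyclobutanone to a ketene and an alkene.

Note to self: one saddle point, several numbers that all get called the barrier. How high is it in bare electronic energy? Where does it land in each of the other kinds of energy? How far does it move when the structures stay put and the method changes? And what does the step cost from end to end?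

For all that follows, energies are given in electronic energy at ωB97M-V/def2-TZVP//B3LYP-D3(BJ)/def2-SVP in the gas phase and a barrier is counted from the reactant at its lowest located minimum, unless something else is named. The starting number for this saddle point is a 40.8 kcal/mol barrier above the reactant at its lowest located minimum, in electronic energy at ωB97M-V/def2-TZVP//B3LYP-D3(BJ)/def2-SVP in the gas phase. Next on the ladder, the calculation has a 39.4 kcal/mol barrier above the reactant at its lowest located minimum, in electronic energy with zero-point energy at ωB97M-V/def2-TZVP//B3LYP-D3(BJ)/def2-SVP in the gas phase. The enthalpy entry is a 39.5 kcal/mol barrier above the reactant at its lowest located minimum, in enthalpy at ωB97M-V/def2-TZVP//B3LYP-D3(BJ)/def2-SVP in the gas phase.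

The free energy of activation is the gap in free energy between the transition state and the reactant, the quantity that enters the rate expression of transition state theory.

Here the harmonic treatment comes to a 39.5 kcal/mol barrier above the reactant at its lowest located minimum, in free energy (harmonic, 1 atm) at ωB97M-V/def2-TZVP//B3LYP-D3(BJ)/def2-SVP in the gas phase. Switching the standard state gives a 39.5 kcal/mol barrier above the reactant at its lowest located minimum, in free energy (harmonic, 1 M) at ωB97M-V/def2-TZVP//B3LYP-D3(BJ)/def2-SVP in the gas phase. With the low modes treated after Grimme, the entry is a 39.3 kcal/mol barrier above the reactant at its lowest located minimum, in free energy (low modes after Grimme, 1 atm) at ωB97M-V/def2-TZVP//B3LYP-D3(BJ)/def2-SVP in the gas phase. The same treatment at the other standard state gives a 39.3 kcal/mol barrier above the reactant at its lowest located minimum, in free energy (low modes after Grimme, 1 M) at ωB97M-V/def2-TZVP//B3LYP-D3(BJ)/def2-SVP in the gas phase.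

The same ladder also exists at the level of the geometries: going from electronic energy to electronic energy with zero-point energy at B3LYP-D3(BJ)/def2-SVP in the gas phase lowers the barrier, counted from the reactant at its lowest located minimum, by 1.4 kcal/mol, and going from electronic energy to free energy (harmonic, 1 M) at B3LYP-D3(BJ)/def2-SVP in the gas phase lowers the barrier, counted from the reactant at its lowest located minimum, by 1.3 kcal/mol.

Now hold the structures and swap the method: keeping the structures of the saddle point and of the minima on both sides as B3LYP-D3(BJ)/def2-SVP gave them, the barrier in electronic energy above the reactant at its lowest located minimum in the gas phase is 34.5 kcal/mol at B3LYP-D3(BJ)/def2-SVP, 39.5 kcal/mol at PBE0-D3(BJ)/def2-SVP, 41.0 kcal/mol at ωB97X-D/6-311+G(d,p), 40.3 kcal/mol at ωB97X-D/def2-TZVP and 40.8 kcal/mol at ωB97M-V/def2-TZVP. Taking the methods one at a time, going from B3LYP-D3(BJ)/def2-SVP to PBE0-D3(BJ)/def2-SVP//B3LYP-D3(BJ)/def2-SVP, in electronic energy in the gas phase, raises the barrier, counted from the reactant at its lowest located minimum, by 5.0 kcal/mol. Likewise, going from B3LYP-D3(BJ)/def2-SVP to ωB97X-D/6-311+G(d,p)//B3LYP-D3(BJ)/def2-SVP, in electronic energy in the gas phase, raises the barrier, counted from the reactant at its lowest located minimum, by 6.5 kcal/mol. For the last comparison, going from B3LYP-D3(BJ)/def2-SVP to ωB97X-D/def2-TZVP//B3LYP-D3(BJ)/def2-SVP, in electronic energy in the gas phase, raises the barrier, counted from the reactant at its lowest located minimum, by 5.8 kcal/mol.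

That leaves the far end of the step. The geometry's own level gives a reaction energy that comes to 19.4 kcal/mol between the minima at the two ends of the path, in electronic energy at B3LYP-D3(BJ)/def2-SVP in the gas phase. The step closes with a reaction energy that comes to 21.6 kcal/mol between the minima at the two ends of the path, in electronic energy at ωB97M-V/def2-TZVP//B3LYP-D3(BJ)/def2-SVP in the gas phase.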